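I start with the drawings. The formyl member pairs `[CH2:4]=[CH:1][CH:8]=[O:5]` with `[CH2:2]=[CH:3]OCC`. The trifluoroacetyl member pairs `[CH2:4]=[CH:1][C:8](=[O:5])C(F)(F)F` with that same ethoxy partner. C3 carries the ethoxy group, and C2 is its methylene end. C4 is the methylene end of the other molecule, C1 carries the acyl group, and C8 is the acyl carbon, double-bonded to O5. Two new bonds must form: C4-C3 and O5-C2. They close a ring of six atoms, and C1-C8 rises to a double bond, while C4-C1, C8-O5 and C2-C3 drop to single bonds.

What is changed? One group on C8: hydrogen in the formyl member, trifluoromethyl in the trifluoroacetyl member. C8 itself forms no new bond. It stands next to O5, which does.

The forecaster reasoned that a trifluoromethyl group would pull electron density out of the acyl-bearing molecule. It reasoned that the group had no lone pair to donate back into the carbonyl. That should lower the empty acceptor orbital and give the charge coming from the ethoxy partner a better sink. The forecaster expected the trifluoroacetyl member to have the lower barrier. The forecaster guessed a size for the gap too.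

What follows is electronic energy at ωB97M-V/def2-TZVP on geometries from B3LYP-D3(BJ)/def2-SVP in the gas phase wherever nothing else is named, with each barrier counted from the separated molecules. The blind forecast that the trifluoroacetyl member would have the lower barrier holds: the barrier in electronic energy above the separated molecules at ωB97M-V/def2-TZVP//B3LYP-D3(BJ)/def2-SVP in the gas phase for the trifluoroacetyl member, 25.8 kcal/mol, is lower than that for the formyl member, 31.7 kcal/mol. On the size of the gap, the blind forecast of 3.0 kcal/mol for the gap by which the trifluoroacetyl member would lie below the other, both barriers taken in electronic energy above the separated molecules at ωB97M-V/def2-TZVP//B3LYP-D3(BJ)/def2-SVP in the gas phase, came out 2.9 kcal/mol too small. Side by side, the barrier in electronic energy above the separated molecules at ωB97M-V/def2-TZVP//B3LYP-D3(BJ)/def2-SVP in the gas phase of the trifluoroacetyl member lies 5.9 kcal/mol below that of the formyl member.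

Now each transition state. The reacting atoms of each form a ring of six atoms, endo. I take the bond at the oxygen beside C8: O5-C2. Then C4-C3, the new carbon-carbon bond. The bond orders are of Wiberg's kind, in the IAO basis, at B3LYP-D3(BJ)/def2-SVP. How far has each come? The two members are about the same in the mean share of their change in bond order that the two forming bonds have made, the share of its change in bond order that C4-C3 has made, the share of its change in bond order that O5-C2 has made and the synchronicity, all at the transition state.

Where on the path does each saddle point stand? The transition state is central in both members.

Where does each step end? In the calculation, the reaction energy in electronic energy between the separate, relaxed molecules of the two sides at ωB97M-V/def2-TZVP//B3LYP-D3(BJ)/def2-SVP in the gas phase for the trifluoroacetyl member, -30.1 kcal/mol, is lower than that for the formyl member, -26.6 kcal/mol.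

One last look at the barriers in the calculation: the barrier in electronic energy above the separated molecules at B3LYP-D3(BJ)/def2-SVP in the gas phase for the formyl member, 25.0 kcal/mol, is higher than that for the trifluoroacetyl member, 18.2 kcal/mol.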